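Which way round does this alkyne add to this diazo compound, and how high is the barrier each way?

Look first at what sits on the reacting atoms. In `CN(C)C(=O)[CH:1]=[N+:6]=[N-:9]` the dimethylamide group sits directly on C1, which also bears one hydrogen and is double-bonded to N6. N6 carries the positive formal charge, and N9 at the other end of the chain carries the negative one. In `COC(=O)C[C:4]#[CH:5]` the triple bond runs between C4 and C5. C5 bears a hydrogen and nothing else. C4 bears a methylene group, and that methylene carries the ester group. Each molecule therefore has two different ends, and they can meet in two ways.

One path, which goes by the name substituted carbon at carbon, forms C1-C4 and N9-C5: `CN(C)C(=O)[CH:1]=[N+:6]=[N-:9].COC(=O)C[C:4]#[CH:5]>>COC(=O)C[C:4]1=[CH:5][N:9]=[N:6][C@@H:1]1C(=O)N(C)C`. The other, the substituted carbon at nitrogen path, forms C1-C5 and N9-C4: `CN(C)C(=O)[CH:1]=[N+:6]=[N-:9].COC(=O)C[C:4]#[CH:5]>>COC(=O)C[C:4]1=[CH:5][C@@H:1](C(=O)N(C)C)[N:6]=[N:9]1`. Each product holds a ring of five atoms: C1, N6, N9 and the two alkyne carbons. In both products C1-N6 drops to a single bond, and the ring shows one double bond between C4 and C5 and another between N6 and N9. The products differ in their neighbours. In `COC(=O)C[C:4]1=[CH:5][N:9]=[N:6][C@@H:1]1C(=O)N(C)C` the amide-bearing C1 is bonded to the chain-bearing C4, whereas in `COC(=O)C[C:4]1=[CH:5][C@@H:1](C(=O)N(C)C)[N:6]=[N:9]1` C1 is bonded to the hydrogen-bearing C5 and the chain-bearing C4 is bonded to N9.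

What should one make of this from the structures alone? The forecaster reasoned that the larger orbital coefficient of the diazo compound would lie on C1. It reasoned that the larger coefficient of the alkyne would lie on C5. The forecaster argued that the best orbital match would pair C1 with C5 and send C4 to N9. The forecaster thought that bonding C1 to C4 would bring the ester chain near the amide. The forecaster judged that bonding C1 to C5 would keep the two substituents on opposite sides of the forming ring. The forecaster expected that the substituted carbon at nitrogen path would have the lower barrier, and it guessed the size of the gap between the two barriers.

Unless the sentence names something else, read every energy as electronic energy at ωB97M-V/def2-TZVP on geometries from B3LYP-D3(BJ)/def2-SVP in the gas phase and every barrier as measured from the separated molecules. Start with the two barriers: the blind forecast that the substituted carbon at nitrogen path would have the lower barrier does not hold: the barrier in electronic energy above the separated molecules at ωB97M-V/def2-TZVP//B3LYP-D3(BJ)/def2-SVP in the gas phase on the substituted carbon at carbon path, 16.5 kcal/mol, is lower than that on the substituted carbon at nitrogen path, 17.8 kcal/mol. The blind forecast of 2.5 kcal/mol for the gap by which the substituted carbon at nitrogen path would lie below the other, both barriers taken in electronic energy above the separated molecules at ωB97M-V/def2-TZVP//B3LYP-D3(BJ)/def2-SVP in the gas phase, came out 3.8 kcal/mol too large.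

In the calculation, the barrier in electronic energy above the separated molecules at ωB97M-V/def2-TZVP//B3LYP-D3(BJ)/def2-SVP in the gas phase of the substituted carbon at carbon path lies 1.3 kcal/mol below that of the substituted carbon at nitrogen path. With that gap, the substituted carbon at carbon path is favoured over the substituted carbon at nitrogen path, of the paths computed.

Now go to the transition states themselves. On both paths the reacting atoms form a ring of five atoms, and the arrangement at the carbonyl group on C1 is s-trans. By bond order is meant the Wiberg bond order in the IAO basis, by charge the IAO charge, at B3LYP-D3(BJ)/def2-SVP. How far have the new bonds come? The transition state is early in both paths. C1-C4 stands at 29% of its change in bond order at the transition state of the substituted carbon at carbon path, and N9-C5 stands at 26% of its change in bond order. On the other branch, C1-C5 stands at 31% of its change in bond order at the transition state of the substituted carbon at nitrogen path, and N9-C4 stands at 24% of its change in bond order.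

Next, the charges on the reacting atoms, beginning with the carbon of the diazo compound: the charge on C1 at the transition state of the substituted carbon at nitrogen path, -0.16 e, and that at the transition state of the substituted carbon at carbon path, -0.18 e, are about the same. At the terminal nitrogen, the charge on N9 at the transition state of the substituted carbon at carbon path, -0.07 e, is more positive than that at the transition state of the substituted carbon at nitrogen path, -0.10 e. The alkyne carbons show -0.24 e on C5 at the transition state of the substituted carbon at carbon path and -0.04 e on C4. On the other branch they show -0.22 e on C5 at the transition state of the substituted carbon at nitrogen path and -0.06 e on C4.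

The two ring products come next: the reaction energy in electronic energy between the separate, relaxed molecules of the two sides at ωB97M-V/def2-TZVP//B3LYP-D3(BJ)/def2-SVP in the gas phase on the substituted carbon at carbon path, -55.3 kcal/mol, is lower than that on the substituted carbon at nitrogen path, -53.1 kcal/mol. The closing comparison sets the two barriers side by side again: the barrier in electronic energy above the separated molecules at B3LYP-D3(BJ)/def2-SVP in the gas phase on the substituted carbon at carbon path, 10.3 kcal/mol, is lower than that on the substituted carbon at nitrogen path, 11.9 kcal/mol.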